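In `Clc1ccc([C:8]#[N+:2][S-:1])cc1.CC(=O)O[CH:5]=[CH2:7]>>CC(=O)O[C@@H:5]1[C:8](c2ccc(Cl)cc2)=[N:2][S:1][CH2:7]1`, a para-chlorophenyl ring sits on C8, with the chlorine on the ring carbon opposite the attachment point. C8 is joined to N2 by a triple bond. N2 bears a formal positive charge, and S1, bonded to N2 alone, bears a formal negative charge. The chain of C8, N2 and S1 makes this partner a nitrile sulfide, a three-atom unit with carbon at one end and sulfur at the other. The other partner is vinyl acetate. Its acetate group is attached through the single-bonded oxygen to C5, which also bears one hydrogen. C5 is doubly bonded to C7, a methylene end with two hydrogens.

Each end of the three-atom unit meets one end of the carbon-carbon double bond. The new bond C8-C5 forms between the aryl-bearing carbon and the acetate-bearing carbon, and the new bond S1-C7 forms between sulfur and the methylene end, so a ring closes. C8-N2 drops to a double bond, and C5-C7 drops to a single bond. The product is a five-membered ring holding one sulfur, one nitrogen and three carbons. Read round from sulfur, the ring runs S1, N2, C8, C5, C7 and back to S1. The acetate group and the aryl ring reappear unchanged, no hydrogen moves, and the product holds every atom of both reactants. C5 is a stereocentre as drawn, bearing hydrogen, the acetate oxygen, C8 and C7.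

How high is the barrier to this ring closure? No structure was relaxed in a solvent: each number there rests on single points at the gas-phase geometries and is set against the gas phase; energies are electronic, at B3LYP-D3(BJ)/def2-SVP, the barrier counted from the complex of the two partners; 0.5 kcal/mol or less counts as about the same. The calculation gives this cycloaddition a barrier of 15.1 kcal/mol in the gas phase. For acetonitrile, the conductor-like model raises the barrier by 2.0 kcal/mol; SMD raises it by 1.9 kcal/mol. For toluene, the conductor-like model raises the barrier by 1.0 kcal/mol; SMD raises it by 0.8 kcal/mol. Of the two solvents in the conductor-like model, acetonitrile gives the higher barrier, by 1.0 kcal/mol. In the drawn product, neither N2 nor S1 bears a formal charge, and S1 stands between N2 and C7. The charges are IAO charges. The labelled atoms as drawn are the sulfur S1, the nitrogen N2, the aryl-bearing carbon C8, the acetate-bearing carbon C5 and the methylene carbon C7; at them, C8-C5 and S1-C7 form, C8-N2 drops to a double bond and C5-C7 drops to a single bond. Signs aside, the labelled atoms bear about as much charge at the transition state as at the reactant end of the path. Take 100 steps computed alike whose labelled atoms bear about as much charge, signs aside, at the transition state: acetonitrile in the conductor-like model lowers the barrier in 46 of them, leaves it about the same in 36 and raises it in 18; this step is among the 18 with the higher barrier; in SMD acetonitrile raises this step's barrier.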